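`FC(F)(F)[C:2]#[N+:4][O-:7].Clc1cccc([C:6]#[N:5])c1`

I start with the ring of five atoms in which the bonds change. I name them in order round the ring: C2, N4, O7, C6, N5. Now I write the reaction down, labels and all: `FC(F)(F)[C:2]#[N+:4][O-:7].Clc1cccc([C:6]#[N:5])c1>>FC(F)(F)[c:2]1[n:4][o:7][c:6](-c2cccc(Cl)c2)[n:5]1`. As drawn, from left to right, this step is a 1,3-dipolar cycloaddition of a nitrile oxide to a cyano group.

I take the left side one partner at a time. One partner is `FC(F)(F)[C:2]#[N+:4][O-:7]`. Its carbon C2 carries the trifluoromethyl group and is drawn with a triple bond to N4. N4 bears the formal positive charge. O7 is joined to N4 and bears the formal negative charge. The other partner is `Clc1cccc([C:6]#[N:5])c1`. Its carbon C6 carries the chlorophenyl ring and is drawn with a triple bond to N5.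

Now the right side. C2 is bonded to N4 and N5. C6 is bonded to O7 and N5. N4 is bonded to O7. The trifluoromethyl group stays on C2, and the chlorophenyl ring stays on C6. The right side carries no formal charges. Two bonds form: C2-N5 and O7-C6. Those two bonds close the ring.

Two things are open for me. I need the place of the transition state on the path, and I need the order in which the two new bonds change.

I fix my terms now. The setting, unless another is named: electronic energy, B3LYP-D3(BJ)/def2-SVP, the gas phase, with a barrier measured from the complex of the two partners. Bond orders are Wiberg bond orders in the IAO basis.

I walk from the reactant end, and I keep my eyes on C2-N5 and O7-C6. Where does the transition state lie? The transition state comes at 24% of the stretch of the path in which the bonds change. At that spot I read C2 with N5, and O7 with C6. The point at 24% of the stretch of the path in which the bonds change has an electronic energy at B3LYP-D3(BJ)/def2-SVP in the gas phase of 16.9 kcal/mol above the complex of the two partners, with 1.96 Å for C2-N5 (bond order 0.35), 2.50 Å for O7-C6 (0.16). Judged by how far the bond changes have come at the transition state, 21% on average (under 40% early, over 60% late), the transition state is early; the per cent of the stretch says where it lies on the way, which is another measure.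

Now the height of the climb, taken at the same saddle point. The calculation finds a 16.9 kcal/mol barrier above the complex of the two partners, in electronic energy at B3LYP-D3(BJ)/def2-SVP in the gas phase. Right beside it I set an 18.9 kcal/mol barrier above the complex of the two partners, in electronic energy at ωB97M-V/def2-TZVP//B3LYP-D3(BJ)/def2-SVP in the gas phase.

Next the sequence. Do C2-N5 and O7-C6 change together, or one after the other? Along the path O7-C6 lags behind C2-N5. I want that bond by bond, along the stretch. C2-N5 has made half of its change by 37% of the stretch of the path in which the bonds change, and O7-C6 has made half of its change by 68% of that stretch. I note one thing for the whole walk. The path has a single stage.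

I move on to the last point I follow. I look again at C2 with N5, and at O7 with C6. The point at 98% of the stretch of the path in which the bonds change has an electronic energy at B3LYP-D3(BJ)/def2-SVP in the gas phase of 40.5 kcal/mol below the complex of the two partners, with 1.39 Å for C2-N5 (bond order 1.21), 1.47 Å for O7-C6 (1.02). The path goes on beyond the point at 98% of that stretch: the energy there is still 13.1 kcal/mol above the minimum at the product end of the path. The computed step comes to a -53.6 kcal/mol reaction energy between the minima at the two ends of the path, in electronic energy at B3LYP-D3(BJ)/def2-SVP in the gas phase.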